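Student: Which bonds change in this step, and what stands on each side of it?

Tutor: Start with the groups on the reacting atoms in the drawing: `CCC[C:1](=[CH2:5])[O:8][B:7](C)C.[CH2:6]=[O:2]>>CCC[C:1]([CH2:5][CH2:6][O:2][B:7](C)C)=[O:8]`. The step drawn here, read from left to right, is an aldol addition of a boron enolate to an aldehyde over a ring of six in which boron passes from the enolate's oxygen to the aldehyde's.

The left side holds two molecules. The enolate has a propyl chain on C1, and C5 is a methylene end joined to C1 by a double bond. C1 also carries O8, the oxygen that holds boron. The boron atom, B7, bears two methyl groups beside its bond to O8. The second molecule is the aldehyde: its carbon, C6, has two hydrogens and a double bond to O2.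

The right side holds one molecule, a ketone. Its carbonyl carbon, C1, bears the propyl chain and a chain of two carbons, C5 and C6. That chain ends at O2, which is bonded to B7.

Two bonds are new on the product side. C5-C6 forms between the carbons of the two starting molecules, and B7-O2 forms between boron and the aldehyde's oxygen. O8-B7 breaks. In the same step, C1-O8 rises to a double bond, C5-C1 drops to a single bond, and O2-C6 drops to a single bond. The six atoms of the ring are C1, C5, C6, O2, B7 and O8.

In this class two molecules become one; each reaction energy is the difference between the separate, relaxed molecules of the two sides: what the product side has, less what the reactant side has; geometries, harmonic frequencies and energies are all computed at B3LYP-D3(BJ)/def2-SVP in the gas phase. This step has an electronic reaction energy of -37.5 kcal/mol; with zero-point energy it stands at -32.9 kcal/mol: a correction of +4.6 kcal/mol. Every vibration keeps some energy even at absolute zero, its zero-point energy; one molecule made from two has more vibrations than the two had together. Taking every class together, over 22,029 computed steps in which two molecules become one, none larger than 28 non-hydrogen atoms, the median correction is +4.5 kcal/mol, four in five from +3.4 kcal/mol to +5.6 kcal/mol; without a class to go by, the estimate is the electronic reaction energy plus 4.5 kcal/mol, give or take 1.1 kcal/mol. That margin comes from the classes counted, most of them cycloadditions, and holds less often outside them. In this one class 54 steps are counted: median correction +4.2 kcal/mol, four fifths of them between +3.5 kcal/mol and +4.8 kcal/mol; this step lies inside that range. The finer rule puts the reaction energy with zero-point energy of a further step of the class at its electronic reaction energy plus 4.2 kcal/mol, margin 0.7 kcal/mol (how far that range reaches from its median); what the margin covers is the correction's spread, not the error of a reaction energy. Here the rule by the count of molecules yields -33.0 kcal/mol and the calculation -32.9 kcal/mol: a gap of 0.1 kcal/mol, inside that rule's margin of 1.1 kcal/mol. The class's rule on this step: -37.5 kcal/mol plus 4.2 kcal/mol gives -33.3 kcal/mol, 0.4 kcal/mol from the computed -32.9 kcal/mol, inside the class's margin of 0.7 kcal/mol; the nearer estimate is the coarser one.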